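The forecaster could see the structures, the bonds that change, the level and the medium. It could see no energy, no length, no charge and no bond order from the calculation.

The step as drawn is `COC(=O)[C:7](/[CH:6]=[N:4]/c1ccncc1)=[N+:9]=[N-:3]>>COC(=O)[c:7]1[cH:6][n:4](-c2ccncc2)[n:3][n:9]1`. As drawn, from left to right, this step is a ring closure of an alpha-diazoimine to a 1,2,3-triazole.

What can be read off the drawing? C7 carries the ester group and is joined to C6 and to N9, the central nitrogen of the diazo group, whose terminal nitrogen is N3. C6 is double-bonded to the imine nitrogen N4, and N4 carries the pyridine ring. The one bond drawn as new is N4-N3. The product holds a five-membered ring with three nitrogen atoms in a row.

How high should the climb to the transition state be? The forecaster reasoned that the closure would run strongly downhill. It argued that the new aromatic ring would supply that gain. It expected the ester group on C7 to make N3 less electron-rich. The forecaster reasoned that the pyridyl group on N4 would draw electron density away from N4. It thought that both effects would push the barrier up. It judged that the ease of forming an aromatic ring from a conjugated chain would still keep the closure from becoming hard.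

Where along the path should the transition state lie? The forecaster reasoned that a strongly exothermic closure would have an early transition state. It expected the chain to be only slightly bent toward closure at that point. It pictured N4 and N3 still apart by more than a finished single bond, and it expected the geometric change toward the product to come mainly beyond the barrier.

How high is the climb in the calculation? The level is ωB97M-V/def2-TZVP//B3LYP-D3(BJ)/def2-SVP in the gas phase and the energies are given in electronic energy, unless something else is named; a barrier is counted from the minimum at the reactant end of the path. For this closure the calculation gives a barrier in electronic energy above the minimum at the reactant end of the path at ωB97M-V/def2-TZVP//B3LYP-D3(BJ)/def2-SVP in the gas phase that comes to 10.3 kcal/mol. The blind forecast of 18.0 kcal/mol for the barrier in electronic energy above the minimum at the reactant end of the path at ωB97M-V/def2-TZVP//B3LYP-D3(BJ)/def2-SVP in the gas phase came out 7.7 kcal/mol too high.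

What does the whole step release? Across the step there stands a -17.0 kcal/mol reaction energy in electronic energy between the minima at the two ends of the path at ωB97M-V/def2-TZVP//B3LYP-D3(BJ)/def2-SVP in the gas phase.

How far apart are the two nitrogen atoms at the saddle point? The new bond comes to N4-N3 at 1.37 Å at the product end of the path. The optimised saddle point has N4-N3 at 2.22 Å at the transition state. The forecast of 2.05 Å for N4-N3 came out 0.17 Å too short.

What charge do the two meeting atoms carry? By bond order is meant the Wiberg bond order in the IAO basis, by charge the IAO charge, at B3LYP-D3(BJ)/def2-SVP. The two nitrogen atoms carry -0.29 e on N4 at the reactant end of the path and -0.02 e on N3. Next come -0.24 e on N4 at the transition state and 0.00 e on N3.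

How far have the bonds come at the saddle point? N4-N3 has made 24% of its change in bond order. The new bond stands as N4-N3 with a bond order of 0.32. Along the chain the transition state has N4-C6 with a bond order of 1.67, C6-C7 with a bond order of 1.20 and N9-N3 with a bond order of 2.26. The blind forecast that the transition state would be early holds: this is an early transition state.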